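How high is the barrier of this step, and how far does the number differ from one level of theory to the next?

Two bonds have to be made in `CC(C)/[CH:5]=[S+:7]/[O-:2].C/[CH:4]=[CH:6]\c1ccco1>>CC(C)[C@H:5]1[S:7][O:2][C@H:6](c2ccco2)[C@@H:4]1C`: C5-C4 and O2-C6. C5-C4 joins the sulfine carbon that carries the isopropyl group to the alkene carbon that carries the methyl group. O2-C6 joins the sulfine oxygen to the alkene carbon that carries the furan ring. Neither partner loses a bond outright, but two double bonds are given up: C5-S7 drops to a single bond, and C4-C6 drops to a single bond. As drawn, S7 bears a positive charge and O2 a negative one, and the product carries neither charge. Its new ring has five members: C5, S7, O2, C6 and C4.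

As drawn, from left to right, this step is a 1,3-dipolar cycloaddition of a sulfine (a thiocarbonyl oxide) to an alkene.

The saddle point and the minima on both sides were optimised at B3LYP-D3(BJ)/def2-SVP, and every other level here is a single point on those geometries. At the saddle point the reacting atoms form a ring of five atoms, and the shape is exo.

What does it cost to reach that saddle point from the two molecules, and what does the whole step release? What do the other levels give for those same two quantities?

Barriers are counted from the separated molecules; unless something else is named they are given in electronic energy, in the gas phase, at B3LYP-D3(BJ)/def2-SVP. The step has an 8.8 kcal/mol barrier in electronic energy above the separated molecules at B3LYP-D3(BJ)/def2-SVP in the gas phase. Between its two ends the calculation gives a reaction energy of -39.3 kcal/mol in electronic energy between the separate, relaxed molecules of the two sides at B3LYP-D3(BJ)/def2-SVP in the gas phase.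

Now take the other basis set, with the functional name unchanged: B3LYP-D3(BJ)/def2-TZVP. The step now has a 16.7 kcal/mol barrier in electronic energy above the separated molecules at B3LYP-D3(BJ)/def2-TZVP//B3LYP-D3(BJ)/def2-SVP in the gas phase. Its two ends are separated by a reaction energy of -21.0 kcal/mol in electronic energy between the separate, relaxed molecules of the two sides at B3LYP-D3(BJ)/def2-TZVP//B3LYP-D3(BJ)/def2-SVP in the gas phase. How large is the shift in the barrier? Set against B3LYP-D3(BJ)/def2-SVP, B3LYP-D3(BJ)/def2-TZVP//B3LYP-D3(BJ)/def2-SVP raises the barrier, counted from the separated molecules, by 7.9 kcal/mol, both in electronic energy in the gas phase.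

The remaining level keeps that basis set and brings in another functional: ωB97M-V/def2-TZVP. Here the step has a 20.9 kcal/mol barrier in electronic energy above the separated molecules at ωB97M-V/def2-TZVP//B3LYP-D3(BJ)/def2-SVP in the gas phase. Its two ends are separated by a reaction energy of -32.4 kcal/mol in electronic energy between the separate, relaxed molecules of the two sides at ωB97M-V/def2-TZVP//B3LYP-D3(BJ)/def2-SVP in the gas phase. And the shift in the barrier against the geometry's own level? Set against B3LYP-D3(BJ)/def2-SVP, ωB97M-V/def2-TZVP//B3LYP-D3(BJ)/def2-SVP raises the barrier, counted from the separated molecules, by 12.1 kcal/mol, both in electronic energy in the gas phase.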